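In `C[C:5](C)=[C:2](N)/[N:4]=[CH:1]\C>>C[C:5]1(C)[C:2](N)=[N:4][CH:1]1C`, read as drawn, C5 carries two methyl groups, C2 carries an amino group, N4 carries nothing beyond its two neighbours in the chain, and C1 carries one hydrogen and one methyl group. In this step a carbon-carbon bond forms, a carbon-nitrogen single bond becomes a double bond, a carbon-carbon double bond becomes a single bond and a carbon-nitrogen double bond becomes a single bond; the steps of its class, steps that start from one molecule, taken from a public data set and computed anew, all share this pattern of bonds between the same elements. The sorting looks at the changing bonds and at which of them share an atom, at nothing beyond in the molecule; the members hold up to 10 non-hydrogen atoms. The starting material is an open chain of four atoms in a row, C5, C2, N4 and C1, with a carbon-carbon double bond at one end and a carbon-nitrogen double bond at the other, and with C2 and N4 joined by a single bond. The two ends of that chain, C5 and C1, are the atoms that meet. C5-C1 forms. C2-C5 drops to a single bond, C1-N4 drops to a single bond, and C2-N4 rises to a double bond. At the saddle point the reacting atoms form a ring of four atoms. The product is a four-membered ring of three carbons and one nitrogen, whose one double bond joins the nitrogen to the ring carbon with the amino group; the new carbon-carbon bond links the ring carbon with two methyl groups to the ring carbon with hydrogen and methyl. Gas phase, electronic energies, barriers from the minimum at the reactant end of the path; the geometries come from B3LYP-D3(BJ)/def2-SVP. 36.9 kcal/mol at B3LYP-D3(BJ)/def2-SVP, 38.1 kcal/mol at ωB97M-V/def2-TZVP: this step's barrier moves by +1.2 kcal/mol between the two. Among the 289 steps of its class computed alike the median move is -0.8 kcal/mol; between -3.4 kcal/mol and +0.7 kcal/mol lie eight of ten: this step lies over the upper end of that span. A median move of -0.8 kcal/mol is less than the scatter around it: the allowance counts for more than the median; what carries over to a next step computed alike is the barrier at B3LYP-D3(BJ)/def2-SVP plus the class's median, with an allowance of 2.6 kcal/mol, as an estimate of the barrier at ωB97M-V/def2-TZVP: in the class itself that held for eight of ten or more of the steps. Left as it stands, this step's 36.9 kcal/mol at B3LYP-D3(BJ)/def2-SVP lies 1.2 kcal/mol from its barrier at ωB97M-V/def2-TZVP; adding the median gives 36.1 kcal/mol and leaves 2.0 kcal/mol: within the allowance; here the barrier at B3LYP-D3(BJ)/def2-SVP taken as it is lies nearer than the sum; the allowance is the greater distance from the median to an end of the span, so a step past the end nearer the median may still lie within it. This step is itself among the 289 steps counted.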